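`O=[C:4]=[CH:9]Br.CCO[CH:1]=[CH2:6]`

The bonds to be made and broken at C1, C4, C6 and C9 can be read from the step as drawn: `O=[C:4]=[CH:9]Br.CCO[CH:1]=[CH2:6]>>CCO[C@H:1]1[C:4](=O)[C@@H:9](Br)[CH2:6]1`. The step drawn here, read from left to right, is a [2+2] cycloaddition of a ketene with an alkene to a cyclobutanone. On the reactant side stand two separate molecules. One is bromoketene, in which C4 is the central carbon of the cumulated chain, double-bonded to C9 at one end and to the oxygen at the other. The other is ethyl vinyl ether, with a C1-C6 double bond. The product side holds one molecule, a four-membered cyclic ketone. C9-C6 is a new bond, and C4-C1 is a new bond. C9-C4 drops to a single bond, and C1-C6 drops to a single bond, so one bond of each drawn double bond is gone. The bromine and one hydrogen sit on C9, while the ethoxy group and one hydrogen sit on C1. C6 is a methylene end on both sides. C1 and C9 are drawn in the product as stereocentres with a defined configuration. In this class two molecules become one; for both reaction energies the reactant side's energy is taken off the product side's: a difference between the separate, relaxed molecules of the two sides; the level is B3LYP-D3(BJ)/def2-SVP in the gas phase, for geometries and harmonic frequencies too; each species counts as an ideal gas at 1 atm, 298.15 K. This step's reaction energy is -28.0 kcal/mol in electronic energy and -12.0 kcal/mol in free energy: a correction of +16.0 kcal/mol. Two molecules end as one, so free motion has turned into vibration: the entropy term alone comes to +13.3 kcal/mol; the remaining +2.7 kcal/mol of the correction comes from zero-point energy and thermal enthalpy. Class aside, over 22,021 computed steps in which two molecules become one, none larger than 28 non-hydrogen atoms, the corrections centre on a median of +18.1 kcal/mol, with four in five between +16.1 kcal/mol and +19.7 kcal/mol; for a step whose class is not counted, that gives: electronic reaction energy plus 18.1 kcal/mol, margin 2.0 kcal/mol. The margin is too narrow for some kinds of joining, though, whose correction is only about 15 kcal/mol. Within the class, over 85 counted steps, the correction has its median at +17.1 kcal/mol; +16.0 kcal/mol to +18.3 kcal/mol holds four of five; this step lies at the lower end of that range. The reaction energy in free energy of a further step of this class is estimated by its electronic reaction energy plus 17.1 kcal/mol, the margin being 1.2 kcal/mol, that range's farthest reach from its median; a margin here is on the correction alone, not on the reaction energy's own accuracy. This step by the coarser rule: -9.9 kcal/mol, against -12.0 kcal/mol from the calculation, a gap of 2.1 kcal/mol, outside that rule's margin of 2.0 kcal/mol. By the class's median, -28.0 kcal/mol plus 17.1 kcal/mol, the estimate for this step is -10.9 kcal/mol: a gap of 1.1 kcal/mol to the computed -12.0 kcal/mol, inside the class's margin of 1.2 kcal/mol; of the two the class's rule lands nearer.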